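`FC(F)(F)C(F)(F)[CH:4]=[CH2:10].Fc1cc(F)cc([C:8](=[O:3])[O:2][OH:7])c1>>FC(F)(F)C(F)(F)[C@@H:4]1[CH2:10][O:7]1.Fc1cc(F)cc([C:8]([OH:3])=[O:2])c1`

`CO[CH:4]=[CH2:10].Fc1cc(F)cc([C:8](=[O:3])[O:2][OH:7])c1>>CO[C@H:4]1[CH2:10][O:7]1.Fc1cc(F)cc([C:8]([OH:3])=[O:2])c1`

As drawn, from left to right, either reaction is an epoxidation of an alkene by a peracid (the Prilezhaev reaction).

What stays the same in the pentafluoroethyl member and the methoxy member is the oxidant: a benzene ring with two fluorine atoms, meta to each other, and a peracid group meta to both. In that group the carbon C8 carries O3 by a double bond and O2 by a single bond; O2 is joined to O7, and O7 holds H7. The alkene also keeps one reacting unit in both members, the double bond C10-C4, with C10 as a terminal methylene and C4 carrying one hydrogen and one further group.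

In each member, C10-O7 and C4-O7 form, so O7 ends up on both alkene carbons. O7-O2 breaks, O7-H7 breaks and H7-O3 forms. C10-C4 drops to a single bond, C8-O3 drops to a single bond, and O2-C8 rises to a double bond.

The one group that is changed stands on C4. In the pentafluoroethyl member it is the pentafluoroethyl group, attached through its difluoromethylene carbon; in the methoxy member it is the methoxy group, attached through its oxygen. Either group therefore sits directly on an atom that takes up a new bond to O7.

Each member gives two products. One is an epoxide with a three-membered ring. That ring consists of C4, C10 and O7, and it keeps the changed group on C4. The other is the carboxylic acid of the oxidant, with the former H7 on O3 and with O2 as the carbonyl oxygen.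

The numbers compared are barriers at B3LYP-D3(BJ)/def2-SVP in the gas phase; both kinds of energy are asked on one set of geometries, optimised at B3LYP-D3(BJ)/def2-SVP, with the harmonic frequencies from there; for either member a barrier is the height above the separated molecules; two barriers that lie 1.0 kcal/mol or less apart count as too close to call; the free energies are for 298.15 K, each molecule taken as an ideal gas at 1 atm; from two separated molecules a barrier in free energy also counts the free motion that is lost when the two move as one at the saddle point, which the electronic energy leaves out.

In electronic energy, the pentafluoroethyl member has a barrier of 16.1 kcal/mol and the methoxy member one of 7.9 kcal/mol; the gap is 8.2 kcal/mol, and the lower barrier is the methoxy member's.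

The barriers in free energy are 27.5 kcal/mol for the pentafluoroethyl member and 18.6 kcal/mol for the methoxy member: the methoxy member has the lower one, by 8.9 kcal/mol.

Going from electronic energy to free energy, the barrier of the pentafluoroethyl member moves by +11.4 kcal/mol, that of the methoxy member by +10.7 kcal/mol; the gap between the two, counted as the methoxy member's barrier less the pentafluoroethyl member's, changes from -8.2 kcal/mol to -8.9 kcal/mol, by 0.7 kcal/mol.

Among 551 counted pairs that 404 reactions of the class form, the median size of a barrier's move is 10.9 kcal/mol, that of a gap's move 0.3 kcal/mol; 0.8 kcal/mol or less holds for eight of ten gaps; 390 of the pairs have a gap that is called in electronic energy: in free energy the order is kept in 361 of these, turned round in none and too close to call in 29; this pair is one of those counted.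

With a further pair of the class in view, what the gap is in electronic energy serves as the estimate in free energy, and 0.8 kcal/mol is what eight of ten keep within; against a gap's 0.3 kcal/mol, a barrier's own median move is 10.9 kcal/mol: twice as much or more; none of these numbers says how accurate the harmonic treatment is.

Worked on this pair: a move of 0.7 kcal/mol, within the 0.8 kcal/mol that eight of ten keep; the pair's order holds: the methoxy member has the lower barrier in electronic energy and in free energy.

How often such an estimate holds was counted on some computed cases of the class; for further cases it may hold less often.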